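The bonds that have to be made and broken stand in the labelled reaction: `C[C:11]1=[CH:4][CH2:7][CH:5]=[C:9](Oc2ccccc2)[CH2:1]1>>C[c:11]1[cH:4][cH:7][cH:5][c:9](Oc2ccccc2)[cH:1]1.[H][H]`. The step drawn here, read from left to right, is a loss of dihydrogen from a cyclohexa-1,4-diene to an arene. The reactant is a six-membered carbon ring that runs through C11, C4, C7, C5, C9 and C1 and closes back on C11. Its two double bonds are C4-C11 and C9-C5. C7 and C1 are its two methylene carbons, and they stand opposite one another, with two ring atoms between them on either path round the ring. C7 lies between C4 and C5, each of which carries one hydrogen. C1 lies between C11 and C9. C11 bears a methyl group, and C9 bears a phenoxy group, whose oxygen links the ring to an unsubstituted phenyl ring. H7 is one of the two hydrogens on C7, and H1 is one of the two on C1. Two bonds break, H7-C7 and C1-H1. One bond forms, H7-H1, and the two hydrogens leave as a separate molecule, the second product. The bonds to the methyl carbon and to the oxygen stand outside the list of changes, as does the phenyl ring. Within the six-membered ring, C7-C4, C7-C5, C11-C1 and C1-C9, single as drawn in the reactant, gain double-bond character, while C4-C11 and C9-C5 lose double-bond character. New in the product is a benzene ring: C7 and C1 now bear one hydrogen each, and the methyl and phenoxy groups on C11 and C9 flank C1. Geometries from B3LYP-D3(BJ)/def2-SVP; on them electronic energies in the gas phase, barriers from the reactant at its lowest located minimum. This step's barrier reads 48.3 kcal/mol at B3LYP-D3(BJ)/def2-SVP and 52.5 kcal/mol at ωB97M-V/def2-TZVP, a move by +4.2 kcal/mol. Among the 73 steps of its class computed alike the median move is +3.6 kcal/mol; between +3.2 kcal/mol and +4.0 kcal/mol lie eight of ten: this step lies over the upper end of that span. In eight of ten or more of these steps the class's median, added to the barrier at B3LYP-D3(BJ)/def2-SVP, gave the barrier at ωB97M-V/def2-TZVP to within 0.4 kcal/mol: on a next step of the class computed alike allow for that much. On this step itself 48.3 kcal/mol with the median added gives 51.9 kcal/mol, 0.6 kcal/mol from the 52.5 kcal/mol at ωB97M-V/def2-TZVP: outside that allowance; with nothing added the two barriers lie 4.2 kcal/mol apart; this step is itself among the 73 steps counted.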